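The vinyl member is `C=C[C:3](C(=O)OC)=[N+:5]=[N-:4].FC(F)(F)[C:1]#[CH:9]>>C=C[C@@:3]1(C(=O)OC)[N:5]=[N:4][C:1](C(F)(F)F)=[CH:9]1`, and the cyano member is `COC(=O)[C:3](C#N)=[N+:5]=[N-:4].FC(F)(F)[C:1]#[CH:9]>>COC(=O)[C@:3]1(C#N)[N:5]=[N:4][C:1](C(F)(F)F)=[CH:9]1`.

Taken from left to right as drawn, the one reaction is a 1,3-dipolar cycloaddition of a diazo compound to an alkyne and so is the other.

Both reactions use the same alkyne, and both diazo compounds carry the same ester group on C3, with N5 bonded to C3 and N4 at the end of the chain. The left-hand side of each reaction has two separate molecules: the diazo compound, with a positive formal charge on N5 and a negative one on N4, and the alkyne, whose C1 carries the trifluoromethyl group and whose C9 carries a hydrogen. The right-hand side of each has one molecule without formal charges, in which a ring of five atoms runs from C3 through N5, N4, C1 and C9 and back to C3.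

Two bonds on the right-hand side are absent on the left: C3-C9 and N4-C1, each a new single bond. No bond is gone outright, but C3-N5 drops to a single bond, and C9-C1, a triple bond on the left, drops to a double bond.

The one group that is changed is the second substituent on C3: a vinyl group in the vinyl member, a cyano group in the cyano member. On the left-hand side it sits on C3 itself, an atom whose bonds change. On the right-hand side it sits on the same atom, now a ring carbon with four single bonds, bonded to N5 and C9.

Only the kind of energy changes; level and medium stay B3LYP-D3(BJ)/def2-SVP and the gas phase; which member has the lower, that is the more negative, reaction energy is said only for differences above 1.0 kcal/mol; neither kind of energy has structures of its own: structures and harmonic frequencies are those of B3LYP-D3(BJ)/def2-SVP; right-hand side less left-hand side, taken between the separate, relaxed molecules of the two sides: that is either member's reaction energy; a molecule's zero-point-corrected energy takes in, beside the electronic energy, the energy that its harmonic vibrations keep at absolute zero.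

Taken in electronic energy, the reaction energy is -42.5 kcal/mol in the vinyl member's case and -41.0 kcal/mol in the cyano member's; the vinyl member's reaction energy is the lower of the two, by 1.5 kcal/mol.

In the zero-point-corrected energy, -38.8 kcal/mol is computed as the reaction energy of the vinyl member, -37.5 kcal/mol as that of the cyano member; the vinyl member's reaction energy is the lower of the two, by 1.3 kcal/mol.

The cyano member's reaction energy less the vinyl member's equals the energy of an exchange on paper, in which the cyano member's reaction runs forwards and the vinyl member's backwards.

The step from electronic energy to the zero-point-corrected energy changes the reaction energy of the vinyl member by +3.7 kcal/mol and that of the cyano member by +3.5 kcal/mol: the difference goes from +1.5 kcal/mol to +1.3 kcal/mol, a change of 0.2 kcal/mol.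

The count for this class covers 329 pairs built from 315 reactions: this change of the kind of energy shifts a reaction energy by 4.7 kcal/mol and the difference within a pair by 0.2 kcal/mol, median sizes; in eight pairs out of ten the difference changes by at most 0.5 kcal/mol; a lower member can be named in electronic energy in 261 pairs: in the zero-point-corrected energy the same member is lower in 257, the other in none, and the call is too close in 4; this pair is part of that count.

For a pair of the class that was not counted, carry the difference in electronic energy over unchanged; eight times out of ten the difference in the zero-point-corrected energy lies within 0.5 kcal/mol of that; the lower member stays the lower in 257 of 261 pairs that can be ranked; one reaction energy alone shifts by 4.7 kcal/mol in the median, at least double the 0.2 kcal/mol of a difference; agreement between the two settings is counted; the accuracy of the harmonic treatment is a separate matter.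

Carried over unchanged, this pair's difference would be off by 0.2 kcal/mol, within the 0.5 kcal/mol allowed; the ranking is the same both times: the vinyl member lies lower in electronic energy and in the zero-point-corrected energy.

How often such an estimate holds was counted on some computed cases of the class; for further cases it may hold less often.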